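`C[Si](C)(C)/[CH:9]=[CH:7]/[CH2:3][B:6](Cl)Cl>>C[Si](C)(C)[C@H:9]([CH:7]=[CH2:3])[B:6](Cl)Cl`

`Clc1cccc(/[CH:9]=[CH:7]/[CH2:3][B:6](Cl)Cl)c1>>Clc1cccc([C@H:9]([B:6](Cl)Cl)[CH:7]=[CH2:3])c1`

Each of the two reactions drawn here, read from left to right, is a 1,3-borotropic shift of an allylboron compound.

Both reactants share the same three-carbon chain, C3, C7 and C9, and the same boron centre. B6 carries two chlorine atoms and is bonded to the methylene carbon C3, while C7 and C9 are joined by a double bond. The bond changes are also the same in both reactions and belong to a single step: B6-C9 forms and B6-C3 breaks, C3-C7 rises to a double bond, and C7-C9 drops to a single bond. The two chlorine atoms stay on B6 throughout.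

The one group that is changed sits on C9, directly on the atom at which the new bond to boron forms, and it stays on that atom. In the trimethylsilyl member, C9 is bonded to a silicon atom bearing three methyl groups. In the 3-chlorophenyl member, C9 is bonded to a six-membered benzene ring with a chlorine atom meta to the point of attachment.

Each product is a terminal alkene with a methylene end at C3. Its C9 is a stereocentre carrying one hydrogen, the dichloroboryl group, the vinyl group formed from C7 and C3, and the group of that member.

A gap is called only where it is larger than 1.0 kcal/mol; each structure is the one optimised at B3LYP-D3(BJ)/def2-SVP, whatever the level of its energy; the two barriers have one kind of zero: the reactant at its lowest located minimum; every barrier below is an electronic energy in the gas phase.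

For the trimethylsilyl member the barrier at B3LYP/def2-SVP is 24.7 kcal/mol, for the 3-chlorophenyl member it is 28.7 kcal/mol: the trimethylsilyl member has the lower one, by 4.0 kcal/mol.

The trimethylsilyl member's barrier stands at 21.2 kcal/mol and the 3-chlorophenyl member's at 26.0 kcal/mol at B3LYP-D3(BJ)/def2-SVP, a gap of 4.8 kcal/mol with the trimethylsilyl member as the lower.

With the change of level the trimethylsilyl member's barrier moves by -3.5 kcal/mol and the 3-chlorophenyl member's by -2.7 kcal/mol; with its sign, as the 3-chlorophenyl member's barrier less the trimethylsilyl member's, the gap reads +4.0 kcal/mol and then +4.8 kcal/mol: a move of 0.8 kcal/mol.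

Over 90 counted pairs, made of 91 reactions of this class, the same change of level moves a barrier by 2.5 kcal/mol in the median and a pair's gap by 0.8 kcal/mol, sizes without sign; eight of ten gaps move by 1.1 kcal/mol or less; counted over the 57 pairs whose gap is called at B3LYP/def2-SVP: the same order at B3LYP-D3(BJ)/def2-SVP in 52, the other order in none, too close to call in 5; this pair is one of those counted.

Should a further pair of this class come up, the gap at B3LYP/def2-SVP stands for the gap at B3LYP-D3(BJ)/def2-SVP, give or take 1.1 kcal/mol in eight cases of ten; a single barrier is another matter: its median move, 2.5 kcal/mol, is at least twice the gap's, 0.8 kcal/mol; what is counted is how the change of level carries through a pair, not the error of either level.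

The gap of this pair moves by 0.8 kcal/mol, which lies within the 1.1 kcal/mol of eight in ten; the order of the two holds, with the trimethylsilyl member the lower at B3LYP/def2-SVP as at B3LYP-D3(BJ)/def2-SVP.

How often such an estimate holds was counted on some computed cases of the class; for further cases it may hold less often.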